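`CC[C:5]#[N+:1][CH2-:2].C/[N:8]=[CH:3]/CCC#N`

Two bonds have to be made, C5-C3 and C2-N8, and nothing is drawn as broken outright: `CC[C:5]#[N+:1][CH2-:2].C/[N:8]=[CH:3]/CCC#N>>CC[C:5]1=[N:1][CH2:2][N:8](C)[C@@H:3]1CCC#N`. C3-N8 drops to a single bond, and N1-C5 drops from a triple to a double bond. In the product, C5, N1, C2, N8 and C3 make up a five-membered ring.

The step drawn here, read from left to right, is a 1,3-dipolar cycloaddition of a nitrile ylide to an imine.

A barrier for this step means nothing until its level is named. Which level located the structures? The saddle point and the minima on both sides were optimised at B3LYP-D3(BJ)/def2-SVP, and every other level here is a single point on those structures. What does the saddle point cost on its home ground? Unless something else is named, an energy here is an electronic energy at B3LYP-D3(BJ)/def2-SVP in the gas phase and a barrier is counted from the separated molecules. The calculation gives a barrier of 3.0 kcal/mol in electronic energy above the separated molecules at B3LYP-D3(BJ)/def2-SVP in the gas phase. And the complete step? It comes with a -63.5 kcal/mol reaction energy in electronic energy between the separate, relaxed molecules of the two sides at B3LYP-D3(BJ)/def2-SVP in the gas phase.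

Now the open questions. What number does each other level give for this same saddle point, and how far does that number stand from the reference?

Take the levels name by name, beginning with the close relative of the geometry's own. For the saddle point, this relative has a barrier of 8.6 kcal/mol in electronic energy above the separated molecules at B3LYP/6-31G(d)//B3LYP-D3(BJ)/def2-SVP in the gas phase. The complete step carries a -56.7 kcal/mol reaction energy in electronic energy between the separate, relaxed molecules of the two sides at B3LYP/6-31G(d)//B3LYP-D3(BJ)/def2-SVP in the gas phase. What is the shift? With B3LYP-D3(BJ)/def2-SVP as the reference, B3LYP/6-31G(d)//B3LYP-D3(BJ)/def2-SVP gives a barrier, counted from the separated molecules, that is 5.6 kcal/mol higher, in electronic energy in the gas phase.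

Next come two levels that share one name and differ in basis set, and each needs checking separately. The saddle point of the step is assigned a barrier of 2.2 kcal/mol in electronic energy above the separated molecules at PBE0-D3(BJ)/def2-SVP//B3LYP-D3(BJ)/def2-SVP in the gas phase. The same level puts the complete step at a -73.5 kcal/mol reaction energy in electronic energy between the separate, relaxed molecules of the two sides at PBE0-D3(BJ)/def2-SVP//B3LYP-D3(BJ)/def2-SVP in the gas phase. Against the reference, what has happened to the barrier? With B3LYP-D3(BJ)/def2-SVP as the reference, PBE0-D3(BJ)/def2-SVP//B3LYP-D3(BJ)/def2-SVP moves the barrier, counted from the separated molecules, by no more than 0.8 kcal/mol, in electronic energy in the gas phase: the two values count as about the same. Does the second basis set of this pair leave the picture as it stands? Its saddle point comes out with a barrier of 2.9 kcal/mol in electronic energy above the separated molecules at PBE0-D3(BJ)/def2-TZVP//B3LYP-D3(BJ)/def2-SVP in the gas phase. For the complete step, the calculation arrives at a -69.1 kcal/mol reaction energy in electronic energy between the separate, relaxed molecules of the two sides at PBE0-D3(BJ)/def2-TZVP//B3LYP-D3(BJ)/def2-SVP in the gas phase. And the shift? With B3LYP-D3(BJ)/def2-SVP as the reference, PBE0-D3(BJ)/def2-TZVP//B3LYP-D3(BJ)/def2-SVP moves the barrier, counted from the separated molecules, by no more than 0.1 kcal/mol, in electronic energy in the gas phase: the two values count as about the same.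

Two levels with other names remain, and neither can be taken on trust. One assigns the saddle point a barrier of 5.7 kcal/mol in electronic energy above the separated molecules at M06-2X/def2-TZVP//B3LYP-D3(BJ)/def2-SVP in the gas phase. Its figure for the complete step is a -65.7 kcal/mol reaction energy in electronic energy between the separate, relaxed molecules of the two sides at M06-2X/def2-TZVP//B3LYP-D3(BJ)/def2-SVP in the gas phase. How far is that barrier from the reference? With B3LYP-D3(BJ)/def2-SVP as the reference, M06-2X/def2-TZVP//B3LYP-D3(BJ)/def2-SVP gives a barrier, counted from the separated molecules, that is 2.7 kcal/mol higher, in electronic energy in the gas phase.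

The last level gets the same three questions. Its saddle point stands at a barrier of 4.9 kcal/mol in electronic energy above the separated molecules at ωB97X-D/6-311+G(d,p)//B3LYP-D3(BJ)/def2-SVP in the gas phase. Its complete step comes to a -69.7 kcal/mol reaction energy in electronic energy between the separate, relaxed molecules of the two sides at ωB97X-D/6-311+G(d,p)//B3LYP-D3(BJ)/def2-SVP in the gas phase. The final shift remains to be read: with B3LYP-D3(BJ)/def2-SVP as the reference, ωB97X-D/6-311+G(d,p)//B3LYP-D3(BJ)/def2-SVP gives a barrier, counted from the separated molecules, that is 1.9 kcal/mol higher, in electronic energy in the gas phase.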